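The bonds to be made and broken in `COC[C@@H](O)[CH2:5][OH:6]>>COC[C@@H](O)[CH:5]=[O:6].[H][H]` are three: H5-H6 forms, while C5-H5 and O6-H6 break. Sorted by what happens to the bonds, this step stands with steps that start from one molecule, from two public data sets, recomputed alike, in which likewise a hydrogen-hydrogen bond forms, a carbon-hydrogen bond breaks, a hydrogen-oxygen bond breaks and a carbon-oxygen single bond becomes a double bond. Membership goes by the changing bonds and by which of them share an atom, not by what else the molecule bears; the largest member has 9 non-hydrogen atoms. To anyone who makes molecules, this is an alcohol becoming an aldehyde with no oxidant on the page. The left side is one molecule, `COC[C@@H](O)[CH2:5][OH:6]`: a three-carbon chain with a methyl ether at one end, a secondary alcohol on the stereocentre in the middle, and a primary alcohol at the other end. That primary alcohol is where the action is. C5 is its carbon, a methylene carrying H5, a second hydrogen with no label, and the bond to the stereocentre, which bears the free hydroxyl and the methoxymethyl group. O6 is its oxygen, bonded to C5 and H6 alone. The two hydrogens that leave sit on neighbouring atoms, one on carbon and one on oxygen. At the saddle point the reacting atoms form a ring of four atoms: H5, C5, O6 and H6. C5-O6 rises to a double bond. New on the right is the aldehyde `COC[C@@H](O)[CH:5]=[O:6]`, where C5 now bears one hydrogen and O6 bears none, and H5 and H6 are bonded to each other as dihydrogen, `[H][H]`. Counted from the minimum at the reactant end of the path: electronic energies, gas phase, geometries from B3LYP-D3(BJ)/def2-SVP throughout. The barrier of this step: 89.4 kcal/mol at B3LYP/def2-SVP; 88.9 kcal/mol at B3LYP-D3(BJ)/def2-SVP; the move, -0.5 kcal/mol. The 106 steps of its class computed alike show -0.5 kcal/mol in the median for that change, eight of ten between -1.0 kcal/mol and -0.3 kcal/mol: this step lies inside that span. A small median move, -0.5 kcal/mol: the allowance is what to mind; for a next step computed alike expect the barrier at B3LYP-D3(BJ)/def2-SVP within 0.5 kcal/mol of its barrier at B3LYP/def2-SVP plus the class's median: eight of ten or more of the counted steps lay inside. If nothing is added, this step's barrier at B3LYP/def2-SVP is 0.5 kcal/mol off the one at B3LYP-D3(BJ)/def2-SVP; once the median is added the distance is 0.0 kcal/mol (the sum: 88.9 kcal/mol): within the allowance. This step is itself among the 106 steps counted.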